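I start with what is drawn. The reactant is `COC(C)(C)CN`, and with labels it reads `C[O:8][C:3](C)(C)[CH2:5][NH2:2]`. C3 is a carbon with two methyl groups, the methoxy oxygen O8 and the methylene carbon C5 on it. C5 carries the amino nitrogen N2. The product is `C[O:8][CH2:5][C:3](C)(C)[NH2:2]`. There the two heteroatoms have traded places across the bond between C3 and C5.

I list the changes. C3-O8 breaks. C5-N2 breaks. C3-N2 forms. C5-O8 forms. Nothing else in the molecule is touched, and no second molecule takes part. The reacting atoms C3, C5, N2 and O8 make a ring of four atoms at the transition state.

What would one guess from this alone? The forecaster reasoned that the bond from O8 to the tertiary carbon would be the weakest link and would stretch first. It thought that the nitrogen would close onto that carbon slightly afterwards. The forecaster pictured a nitrogen bridge essentially in place and expected the oxygen to close onto C5 only then. It concluded that the one transition state would hide two stages, a substitution at C3 and then an opening at C5. The forecaster argued that two strong bonds would have to give way while the new ones were only partly made, so the barrier should be large. It thought that the tertiary carbon and the bridging nitrogen would take something off that cost. The forecaster judged the swap to be close to thermoneutral, so it expected a central transition state.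

Now I walk the path. I need conventions before any number. On energies: unless something else is named, an energy here is an electronic energy at B3LYP-D3(BJ)/def2-SVP in the gas phase, and a barrier is counted from the minimum at the reactant end of the path. On bonding: by bond order is meant the Wiberg bond order in the IAO basis, by charge the IAO charge.

I look at the four atoms near the start of the stretch, with my eye on what C3 holds. The calculation finds that at 23% of the stretch of the path in which the bonds change the electronic energy at B3LYP-D3(BJ)/def2-SVP in the gas phase is 59.4 kcal/mol above the minimum at the reactant end of the path, with C3-N2 at 2.05 Å (bond order 0.18), C5-O8 at 2.42 Å (0.02), C3-O8 at 2.07 Å (0.52), C5-N2 at 1.48 Å (0.95).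

Next I ask where the top is. The transition state comes at 50% of the stretch of the path in which the bonds change. As to its position, the blind forecast that the transition state would be central holds: judged by how far the bond changes have come, the transition state is central.

How high is that top? The path has a barrier in electronic energy above the minimum at the reactant end of the path at B3LYP-D3(BJ)/def2-SVP in the gas phase that comes to 81.5 kcal/mol. A single-point energy on the same geometries shows a barrier in electronic energy above the minimum at the reactant end of the path at ωB97M-V/def2-TZVP//B3LYP-D3(BJ)/def2-SVP in the gas phase that comes to 81.2 kcal/mol. On the height, the blind forecast of 58.0 kcal/mol for the barrier in electronic energy above the minimum at the reactant end of the path at B3LYP-D3(BJ)/def2-SVP in the gas phase came out 23.5 kcal/mol too low.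

Now I go past the top and turn to C5. What does it hold there, and where is O8? In the calculation, at 73% of the stretch of the path in which the bonds change the electronic energy at B3LYP-D3(BJ)/def2-SVP in the gas phase is 64.9 kcal/mol above the minimum at the reactant end of the path, with C3-N2 at 1.53 Å (bond order 0.88), C5-O8 at 2.01 Å (0.49), C3-O8 at 2.49 Å (0.01), C5-N2 at 1.85 Å (0.38).

Do the bonds change one by one? I take the two bonds of O8. Along the path C3-O8 changes before C5-O8. Then I take the two bonds of N2. Along the path C5-N2 lags behind C3-N2. That leaves the pair at C3. The blind forecast that C3-O8 would change before C3-N2 along the path has the numbers leaning in its favour: they put C3-O8 ahead, though not by enough on every measure for a firm call.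

One question remains, the number of stages. Regarding the shape of the path, the forecast that the path would run in two stages does not hold: the path has a single stage.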